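The reactant `[H]/[O+:9]=[C-:7]/[C:5]1(C)C(=O)C[CH2:2]1` is a four-membered ring. C5 is one of its ring atoms and bears a methyl group and the carbon C7 outside the ring. One ring neighbour of C5 is the carbonyl carbon of a ketone, the other is the methylene carbon C2. C7 is drawn with a negative formal charge and a double bond to O9, which carries a hydrogen and a positive formal charge.

What has to happen to reach `C[C:5]1=[C:7]([OH:9])[CH2:2]CC1=O`? In the product C7 is a ring atom, placed between C5 and C2. So C2-C5 breaks and C2-C7 forms, and the four-membered ring becomes a five-membered one. The methylene carbon moves from C5 to the neighbouring C7. As drawn, C7-O9 drops to a single bond and C7-C5 rises to a double bond, and the formal charges are gone. At the saddle point the reacting atoms C2, C5 and C7 form a ring of three atoms.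

How are the energies counted? The convention comes before any number: unless something else is named, an energy here is an electronic energy at B3LYP-D3(BJ)/def2-SVP in the gas phase, and a barrier is counted from the minimum at the reactant end of the path.

How high is the saddle point, and how much energy is set free on the way to the product? For the climb the calculation gives a barrier of 15.9 kcal/mol in electronic energy above the minimum at the reactant end of the path at B3LYP-D3(BJ)/def2-SVP in the gas phase. Across the whole step it gives a reaction energy of -76.0 kcal/mol in electronic energy between the minima at the two ends of the path at B3LYP-D3(BJ)/def2-SVP in the gas phase.

What remains of these numbers when the level changes while the geometries stay? The nearest relative by name is the same functional and basis set with the dispersion term left off. For the reaction energy the calculation then gives a reaction energy of -76.1 kcal/mol in electronic energy between the minima at the two ends of the path at B3LYP/def2-SVP//B3LYP-D3(BJ)/def2-SVP in the gas phase. As for the climb, going from B3LYP-D3(BJ)/def2-SVP to B3LYP/def2-SVP//B3LYP-D3(BJ)/def2-SVP, in electronic energy in the gas phase, moves the barrier, counted from the minimum at the reactant end of the path, by 0.1 kcal/mol, which counts as about the same.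

Next comes another functional with another basis set. Here going from B3LYP-D3(BJ)/def2-SVP to M06-2X/def2-TZVP//B3LYP-D3(BJ)/def2-SVP, in electronic energy in the gas phase, lowers the barrier, counted from the minimum at the reactant end of the path, by 1.1 kcal/mol. The step as a whole comes out with a reaction energy of -74.2 kcal/mol in electronic energy between the minima at the two ends of the path at M06-2X/def2-TZVP//B3LYP-D3(BJ)/def2-SVP in the gas phase.

The third functional shares that basis set. For the step as a whole the calculation gives a reaction energy of -71.6 kcal/mol in electronic energy between the minima at the two ends of the path at ωB97M-V/def2-TZVP//B3LYP-D3(BJ)/def2-SVP in the gas phase. For the climb, going from B3LYP-D3(BJ)/def2-SVP to ωB97M-V/def2-TZVP//B3LYP-D3(BJ)/def2-SVP, in electronic energy in the gas phase, moves the barrier, counted from the minimum at the reactant end of the path, by 0.1 kcal/mol, which counts as about the same.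

How do the four barriers stand side by side? According to the calculation, on the geometries optimised at B3LYP-D3(BJ)/def2-SVP, the saddle point's and those of the minima on both sides, the barrier in electronic energy above the minimum at the reactant end of the path in the gas phase comes to 15.8 kcal/mol at B3LYP/def2-SVP, 14.8 kcal/mol at M06-2X/def2-TZVP, 15.8 kcal/mol at ωB97M-V/def2-TZVP and 15.9 kcal/mol at B3LYP-D3(BJ)/def2-SVP.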